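`CC(=O)[CH:6]=[N+:3]=[N-:4].C[C:5](C=O)=[CH2:2]`

Two bonds have to be made in this cycloaddition, C6-C5 and N4-C2, and no bond is cut outright. The reaction as drawn is `CC(=O)[CH:6]=[N+:3]=[N-:4].C[C:5](C=O)=[CH2:2]>>CC(=O)[C@H:6]1[N:3]=[N:4][CH2:2][C@:5]1(C)C=O`. In the diazo ketone `CC(=O)[CH:6]=[N+:3]=[N-:4]`, C6 carries the acetyl group and one hydrogen and is joined to N3, which in turn is joined to the terminal N4; N3 bears the formal positive charge and N4 the negative one. In the unsaturated aldehyde `C[C:5](C=O)=[CH2:2]`, C5 carries a methyl group and the formyl group, while C2 is an unsubstituted methylene end. The product `CC(=O)[C@H:6]1[N:3]=[N:4][CH2:2][C@:5]1(C)C=O` is a five-membered ring in which C6, N3, N4, C2 and C5 are linked in that sequence. As the structures are drawn, C6-N3 drops to a single bond, and C5-C2 drops to a single bond as well. The link between the two nitrogen atoms is drawn double on both sides of the arrow, although its computed bond order goes down. At the transition state the reacting atoms form a ring of five atoms.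

Several questions are open from the drawings alone. Does the ring close in one passage or through an intermediate? Where on the path does the transition state lie? How far has each of the two new bonds come at a given point, and how high is the barrier?

Two conventions are needed for what comes next: bond orders are Wiberg bond orders in the IAO basis, and unless something else is named, an energy here is an electronic energy at B3LYP-D3(BJ)/def2-SVP in the gas phase, and a barrier is counted from the complex of the two partners. On the form of the profile, the path has a single stage.

The path can now be taken from the reactant end, with attention on the two gaps that must close, one at the substituted carbon C5 and one at the methylene carbon C2. On the ascent, 25% into the stretch of the path in which the bonds change, the electronic energy at B3LYP-D3(BJ)/def2-SVP in the gas phase stands at 16.8 kcal/mol above the complex of the two partners; C6-C5 is 2.56 Å long (bond order 0.11), N4-C2 is 2.23 Å long (0.20).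

The next matter is the position of the summit. In the calculation, the transition state comes at 48% of the stretch of the path in which the bonds change, and judged by how far the bond changes have come, the transition state is central. For the carbon-nitrogen contact the computed path indicates that N4-C2 is half changed at 48% of the stretch of the path in which the bonds change. For the carbon-carbon contact, C6-C5 is half changed at 62% of that stretch.

The height of the summit is the quantity that a reader will want to carry away from this case. On the path itself the saddle point corresponds to a barrier of 22.4 kcal/mol in electronic energy above the complex of the two partners at B3LYP-D3(BJ)/def2-SVP in the gas phase. A single-point evaluation on the same geometries yields a barrier of 25.0 kcal/mol in electronic energy above the complex of the two partners at ωB97M-V/def2-TZVP//B3LYP-D3(BJ)/def2-SVP in the gas phase.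

What remains is the product end of the stretch, where the two ring-closing distances and the energy relative to the starting complex are the things to inspect. There, 100% into the stretch of the path in which the bonds change, the electronic energy at B3LYP-D3(BJ)/def2-SVP in the gas phase stands at 3.9 kcal/mol below the complex of the two partners; C6-C5 is 1.71 Å long (bond order 0.84), N4-C2 is 1.50 Å long (0.98).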